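`C=CC[N+:6](=[CH2:5])[O-:7].CO[C:1](C)=[CH2:2]`

Let us put the bond changes on the board. C5-C1 forms and O7-C2 forms; those are the two new bonds. C5-N6 drops to a single bond, and C1-C2 drops to a single bond as well. The whole reaction is `C=CC[N+:6](=[CH2:5])[O-:7].CO[C:1](C)=[CH2:2]>>C=CC[N:6]1[CH2:5][C@@:1](C)(OC)[CH2:2][O:7]1`.

Now the two molecules. One partner is `C=CC[N+:6](=[CH2:5])[O-:7]`: N6 carries a formal positive charge, an allyl group, a double bond to the methylene carbon C5, and the negatively charged oxygen O7. The other partner is `CO[C:1](C)=[CH2:2]`: C1 bears a methoxy group and a methyl group, and C2 is a plain methylene end. In the product `C=CC[N:6]1[CH2:5][C@@:1](C)(OC)[CH2:2][O:7]1` we read a five-membered ring, going N6, C5, C1, C2, O7 and back to N6. C1 becomes a stereocentre with four different neighbours: C5, C2, the methyl group and the methoxy oxygen. The allyl group stays on N6 and its own double bond is untouched.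

At the transition state the reacting atoms form a ring of five atoms, and the arrangement is the endo one. Endo and exo go by the alkene's methyl group here, and not by its ether group.

What do we want to know? Where on the path does the transition state lie? How long are the two forming bonds there, and what are their bond orders? Do the bond changes come in one stage or in several? How high is the barrier? And where do the atoms stand at the product end of the stretch?

Two conventions, so that we all speak the same language. For the electronic bookkeeping, the charges are IAO charges and the bond orders are of Wiberg's kind, in the IAO basis. For the energetics, energies are given in electronic energy at B3LYP-D3(BJ)/def2-SVP in the gas phase, unless something else is named, and a barrier is counted from the complex of the two partners.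

We begin with the shape of the path. In the calculation, along the path the bonds change in one stage.

Next we go to the top of the profile and look at the two carbon ends of the dipole and the alkene, and at the oxygen facing C2. The computed path says that at 48% of the stretch of the path in which the bonds change the electronic energy at B3LYP-D3(BJ)/def2-SVP in the gas phase is 24.6 kcal/mol above the complex of the two partners, with C5-C1 at 2.12 Å (bond order 0.43), O7-C2 at 2.08 Å (0.39). As for the location of that saddle point, judged by how far the bond changes have come, the transition state is central.

Now the height itself. The climb comes out as a barrier in electronic energy above the complex of the two partners at B3LYP-D3(BJ)/def2-SVP in the gas phase that comes to 24.6 kcal/mol. On the same geometries, a second energy evaluation yields a barrier in electronic energy above the complex of the two partners at ωB97M-V/def2-TZVP//B3LYP-D3(BJ)/def2-SVP in the gas phase that comes to 27.5 kcal/mol.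

What remains is the product end. There we look at the ring once more, at the same two contacts, and ask how close they stand to ordinary single bonds and where the energy has gone. Near the end of the stretch, at 97% of the stretch of the path in which the bonds change the electronic energy at B3LYP-D3(BJ)/def2-SVP in the gas phase is 6.0 kcal/mol below the complex of the two partners, with C5-C1 at 1.63 Å (bond order 0.91), O7-C2 at 1.58 Å (0.89).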